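What does the group on the nitrone nitrogen do to the barrier when the nitrone adds across the oxazolyl alkyne?

Let us begin with the drawing, using the (methoxycarbonyl)methyl member: `COC(=O)C[N+:1](=[CH2:7])[O-:3].c1coc([C:8]#[CH:5])n1>>COC(=O)C[N:1]1[CH2:7][CH:5]=[C:8](c2ncco2)[O:3]1`. On one side stands the nitrone `[CH2:7]=[N+:1]([O-:3])CC(=O)OC`, and on the other the alkyne `[CH:5]#[C:8]c1ncco1`. In the nitrone, N1 carries a formal plus charge and sits in the middle of the reacting chain. One of its neighbours is C7, a methylene end joined to it by a double bond. Another is O3, which bears a formal minus charge. The third neighbour of N1 is the group that varies. In the alkyne, C5 is the terminal carbon with its hydrogen, and C8 carries the oxazole ring. That partner is the same in all five members.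

Now read across the arrow. C7-C5 forms and O3-C8 forms, and these two new bonds close a ring. As drawn, C7-N1 drops to a single bond, and the triple bond between C5 and C8 drops to a double bond in the product `COC(=O)CN1CC=C(c2ncco2)O1`. At the transition state the reacting atoms form a ring of five atoms.

Next, look at what sits on N1 in each member. In the (methoxycarbonyl)methyl member a methylene links N1 to an ester group. The phenyl member `[CH2:7]=[N+:1]([O-:3])c1ccccc1` has a benzene ring bonded directly to N1. These two groups contain double bonds, one set a step away from N1 and the other right beside it. The remaining three are saturated hydrocarbon groups. Ethyl `[CH2:7]=[N+:1]([O-:3])CC` again puts a methylene on N1, cyclopropyl `[CH2:7]=[N+:1]([O-:3])C1CC1` puts a carbon of a three-membered ring there, and tert-butyl `[CH2:7]=[N+:1]([O-:3])C(C)(C)C` puts a carbon bearing three methyl groups there. In every member the attached carbon is two bonds from C7 and two bonds from O3, and the group itself holds no reacting atom.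

What could one say from those drawings alone? The forecaster reasoned that the oxazolyl ring would accept electrons and that the nitrone would act as the electron-rich partner. It reasoned that alkyl groups on nitrogen would push density into the dipole, so slender ethyl should give the lowest barrier. The forecaster thought that tert-butyl would donate even more, but its size near O3 should hinder the arriving oxazolyl group, which would place it just behind ethyl. Cyclopropyl was expected to come third, since it should donate less well and its ring could conjugate with the nitrone double bond and stabilise the starting dipole. The (methoxycarbonyl)methyl group was expected to pull density from nitrogen through its methylene and raise the barrier further. Phenyl should be highest, since it would conjugate directly with the nitrone and that stabilisation would have to be paid back at the transition state.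

So how high are the barriers? What follows is electronic energy at ωB97M-V/def2-TZVP on geometries from B3LYP-D3(BJ)/def2-SVP in the gas phase, with each barrier counted from the separated molecules, wherever nothing else is named. The blind forecast that the barriers would rise in the order the ethyl member, the tert-butyl member, the cyclopropyl member, the (methoxycarbonyl)methyl member and the phenyl member does not hold: in rising order of the barrier in electronic energy above the separated molecules at ωB97M-V/def2-TZVP//B3LYP-D3(BJ)/def2-SVP in the gas phase: the phenyl member, 7.9 kcal/mol; the (methoxycarbonyl)methyl member, 9.0 kcal/mol; the tert-butyl member, 11.1 kcal/mol, and the cyclopropyl member, 11.5 kcal/mol, and the ethyl member, 11.6 kcal/mol, about the same. Those five values span a range of 3.7 kcal/mol between the lowest and the highest value of the barrier in electronic energy above the separated molecules at ωB97M-V/def2-TZVP//B3LYP-D3(BJ)/def2-SVP in the gas phase in the series. Beside it stands a range of 3.4 kcal/mol between the lowest and the highest value of the barrier in electronic energy above the separated molecules at B3LYP-D3(BJ)/def2-SVP in the gas phase in the series.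

With the barriers in hand, we can ask what else changes from member to member, one quantity at a time. Take the reaction energy, the whole drop from the separate partners to the ring. The calculation has a reaction energy for the (methoxycarbonyl)methyl member of -56.3 kcal/mol in electronic energy between the separate, relaxed molecules of the two sides at ωB97M-V/def2-TZVP//B3LYP-D3(BJ)/def2-SVP in the gas phase. Beside that comes a reaction energy for the phenyl member of -55.4 kcal/mol in electronic energy between the separate, relaxed molecules of the two sides at ωB97M-V/def2-TZVP//B3LYP-D3(BJ)/def2-SVP in the gas phase. Moving to the saturated groups, there is a reaction energy for the ethyl member of -53.1 kcal/mol in electronic energy between the separate, relaxed molecules of the two sides at ωB97M-V/def2-TZVP//B3LYP-D3(BJ)/def2-SVP in the gas phase. Then comes a reaction energy for the cyclopropyl member of -53.5 kcal/mol in electronic energy between the separate, relaxed molecules of the two sides at ωB97M-V/def2-TZVP//B3LYP-D3(BJ)/def2-SVP in the gas phase. The remaining entry is a reaction energy for the tert-butyl member of -52.3 kcal/mol in electronic energy between the separate, relaxed molecules of the two sides at ωB97M-V/def2-TZVP//B3LYP-D3(BJ)/def2-SVP in the gas phase.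

Does the reaction energy go along with the barrier here?

Among the five members, in every pair that differs in both, the lower barrier in electronic energy above the separated molecules at ωB97M-V/def2-TZVP//B3LYP-D3(BJ)/def2-SVP in the gas phase goes with the lower reaction energy between the separate, relaxed molecules of the two sides; in one further pair the barrier differs though the reaction energy does not.

Now the forming bonds at the transition state. Charges are IAO charges and bond orders are Wiberg bond orders in the IAO basis, at B3LYP-D3(BJ)/def2-SVP. The transition state is early in all five members. In rising order of the length of C7-C5 at the transition state: the cyclopropyl member, 2.04 Å, and the ethyl member, 2.06 Å, and the tert-butyl member, 2.06 Å, about the same; the (methoxycarbonyl)methyl member, 2.12 Å, and the phenyl member, 2.12 Å, about the same.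

Does the C7-C5 distance at the transition state go along with the barrier?

Among the five members, in every pair that differs in both, the lower barrier in electronic energy above the separated molecules at ωB97M-V/def2-TZVP//B3LYP-D3(BJ)/def2-SVP in the gas phase goes with the longer C7-C5 distance at the transition state; in one further pair the barrier differs though that distance does not.

The other forming bond is O3-C8. The optimised structures have an O3-C8 distance of 2.30 Å at the transition state of the (methoxycarbonyl)methyl member and an O3-C8 distance of 2.34 Å at the transition state of the phenyl member. Alongside stand an O3-C8 distance of 2.34 Å at the transition state of the ethyl member, an O3-C8 distance of 2.40 Å at the transition state of the cyclopropyl member and an O3-C8 distance of 2.33 Å at the transition state of the tert-butyl member.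

Does the O3-C8 distance at the transition state go along with the barrier?

Among the five members, in three of the four pairs that differ in both, the lower barrier in electronic energy above the separated molecules at ωB97M-V/def2-TZVP//B3LYP-D3(BJ)/def2-SVP in the gas phase goes with the shorter O3-C8 distance at the transition state, in the other one with the longer; in three further pairs the barrier differs though that distance does not.

Last, each member's two forming bonds can be compared with each other. At the transition state of the phenyl member, O3-C8 is less advanced than C7-C5. At the transition state of the cyclopropyl member, O3-C8 is less advanced than C7-C5. C7-C5 is further along than O3-C8 at the transition state of the tert-butyl member.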